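`CC(C)/[N:4]=[C:3](\C)[CH-:2][N+:6]#[C:5]C`

An isopropyl group on N4, a methyl group on C3, a methyl group on C5 and one hydrogen on C2 are the substituents at the reacting atoms in `CC(C)/[N:4]=[C:3](\C)[CH-:2][N+:6]#[C:5]C>>CC(C)[n:4]1[c:5](C)[n:6][cH:2][c:3]1C`. The step drawn here, read from left to right, is a ring closure of a C-imidoyl nitrile ylide to an imidazole. The reactant `C[C:5]#[N+:6][CH-:2]/[C:3](C)=[N:4]/C(C)C` is an open chain of five reacting atoms in the sequence N4, C3, C2, N6, C5, and the isopropyl group on N4 and the methyl group on C5 stand at its two ends. N4 is joined to C3 by a double bond, and C3 is joined to C2 by a single bond. C2 carries a formal negative charge and is bonded to N6, which carries a formal positive charge, so the molecule as a whole is neutral. N6 is joined to C5 by a triple bond. The two ends of the chain, N4 and C5, are the atoms that become linked: the new bond C5-N4 forms. C2-C3 rises to a double bond. C3-N4 drops to a single bond. C5-N6, triple in the reactant, becomes a double bond. The drawn structures show no bond that breaks, no atom that leaves and no hydrogen that moves, so reactant and product are isomers. What is new in the product `C[c:3]1[cH:2][n:6][c:5](C)[n:4]1C(C)C` is a five-membered ring with two nitrogen atoms. N4 now bears three carbon atoms: C3, C5 and the isopropyl carbon. C5 now stands between N4 and N6 and keeps its methyl group, and the formal charges on C2 and N6 are gone. In this class one molecule passes through the saddle point; level, geometries and harmonic frequencies: B3LYP-D3(BJ)/def2-SVP; an ideal gas, 298.15 K, 1 atm; barriers count from the reactant at its lowest located minimum. A Gibbs free energy of activation adds to the electronic barrier the changes in zero-point energy, thermal enthalpy and, times minus the temperature, entropy. The barrier goes from 1.4 kcal/mol in electronic energy to 2.1 kcal/mol in free energy: by +0.7 kcal/mol. The entropy term alone comes to +1.5 kcal/mol: a single molecule keeps its translation and nearly all its rotation on the way to the saddle point. Four in five of 43 counted reactions of the class show a correction from +0.2 kcal/mol to +1.1 kcal/mol, median +0.7 kcal/mol; here it lies inside that range. Adding 0.7 kcal/mol to the electronic barrier of each of these reactions gave the one in free energy to within 0.5 kcal/mol in at least four cases in five: the margin to keep. Here: 1.4 kcal/mol plus 0.7 kcal/mol makes 2.1 kcal/mol, against 2.1 kcal/mol computed: 0.0 kcal/mol apart, inside the margin.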